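Two bonds have to be made in `C[C:2]([CH:3]=[CH2:4])=[CH2:1].c1cncc(C[CH:9]=[O:8])c1>>C[C:2]1=[CH:3][CH2:4][O:8][C@@H:9](Cc2cccnc2)[CH2:1]1`: C1-C9 and C4-O8. Of the bonds already present, C9-O8 drops to a single bond, C1-C2 drops to a single bond, C3-C4 drops to a single bond, and C2-C3 rises to a double bond.

As drawn, from left to right, this step is a hetero-Diels-Alder reaction of a diene with a heterodienophile.

What do the two partners bring to this? In the diene `[CH2:4]=[CH:3][C:2](=[CH2:1])C`, one double bond joins C1 to C2 and another joins C3 to C4, the single bond C2-C3 links them, and C2 bears the methyl group. In `[O:8]=[CH:9]Cc1cccnc1`, C9 is double-bonded to O8 and carries the methylene group attached to the pyridine ring.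

What ring comes out of it? In the product `C[C:2]1=[CH:3][CH2:4][O:8][C@@H:9](Cc2cccnc2)[CH2:1]1`, C1, C2, C3, C4, O8 and C9 make up a ring of six atoms. The ring double bond stands between C2 and C3, the methyl group is still on C2, and the methylene group is still on C9.

Where do the structures come from? The saddle point and the minima on both sides were optimised at B3LYP-D3(BJ)/def2-SVP. At the saddle point the reacting atoms form a ring of six atoms, and its shape is exo. Every other level in this account is a single point on those optimised structures.

That leaves two open questions. How high is the barrier at each level, and how far does each number lie from the one at the level of the optimisation?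

Energies are given in electronic energy at B3LYP-D3(BJ)/def2-SVP in the gas phase and a barrier is counted from the separated molecules, unless something else is named. For the level of the optimisation, the step has a barrier of 17.7 kcal/mol at B3LYP-D3(BJ)/def2-SVP in the gas phase, in electronic energy, above the separated molecules.

What do the three further levels give for the barrier? A different functional with a different basis set yields a barrier of 20.2 kcal/mol at M06-2X/6-31G(d)//B3LYP-D3(BJ)/def2-SVP in the gas phase, in electronic energy, above the separated molecules. Keeping the basis set of the optimisation and taking another functional, the calculation arrives at a barrier of 15.8 kcal/mol at PBE0-D3(BJ)/def2-SVP//B3LYP-D3(BJ)/def2-SVP in the gas phase, in electronic energy, above the separated molecules. That same functional with its other basis set yields a barrier of 18.6 kcal/mol at PBE0-D3(BJ)/def2-TZVP//B3LYP-D3(BJ)/def2-SVP in the gas phase, in electronic energy, above the separated molecules.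

And what separates the two sides of the reaction? Starting from the level of the optimisation, the step comes to a reaction energy of -29.6 kcal/mol at B3LYP-D3(BJ)/def2-SVP in the gas phase, in electronic energy, between the separate, relaxed molecules of the two sides. Next in the same order stands a reaction energy of -35.5 kcal/mol at M06-2X/6-31G(d)//B3LYP-D3(BJ)/def2-SVP in the gas phase, in electronic energy, between the separate, relaxed molecules of the two sides. The third entry is a reaction energy of -38.3 kcal/mol at PBE0-D3(BJ)/def2-SVP//B3LYP-D3(BJ)/def2-SVP in the gas phase, in electronic energy, between the separate, relaxed molecules of the two sides. The last entry is a reaction energy of -32.7 kcal/mol at PBE0-D3(BJ)/def2-TZVP//B3LYP-D3(BJ)/def2-SVP in the gas phase, in electronic energy, between the separate, relaxed molecules of the two sides.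

How far, then, does each barrier lie from the one at the level of the optimisation? Taking the first of the three levels, with B3LYP-D3(BJ)/def2-SVP as the reference, M06-2X/6-31G(d)//B3LYP-D3(BJ)/def2-SVP gives a barrier, counted from the separated molecules, that is 2.5 kcal/mol higher, in electronic energy in the gas phase. Turning to the second, with B3LYP-D3(BJ)/def2-SVP as the reference, PBE0-D3(BJ)/def2-SVP//B3LYP-D3(BJ)/def2-SVP gives a barrier, counted from the separated molecules, that is 1.9 kcal/mol lower, in electronic energy in the gas phase. For the third, with B3LYP-D3(BJ)/def2-SVP as the reference, PBE0-D3(BJ)/def2-TZVP//B3LYP-D3(BJ)/def2-SVP moves the barrier, counted from the separated molecules, by no more than 0.9 kcal/mol, in electronic energy in the gas phase: the two values count as about the same.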